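What could the forecaster see, and what not? It saw the structures, the bonds that change, the level and the medium, and it saw no number of the calculation. The drawing is this: `Cc1ncc2c(n1)-c1ccc(Cl)cc1[C@H](c1ccccc1Cl)[N:1](CCC[CH2:4][Br:2])C2>>Cc1ncc2c(n1)-c1ccc(Cl)cc1[C@H](c1ccccc1Cl)[N+:1]1(CCC[CH2:4]1)C2.[Br-:2]`. In kind, the step is a ring closure in which an amine displaces bromide from its own chain.

What can anyone read off that drawing? In the reactant, N1 is a neutral tertiary amine nitrogen bearing a chain of four carbons, and the terminal carbon of that chain, C4, carries Br2. In the product, N1 bears a formal positive charge and is bonded to C4, and Br2 stands apart as bromide. So N1-C4 forms and C4-Br2 breaks. The product holds a new five-membered ring. A barrier and two lengths cannot be read off a drawing.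

The forecaster reasoned that a neutral molecule would give a cation and an anion here, with nothing around to support the growing charges. It reasoned that C4-Br2 would have to stretch before those charges could find any support. The forecaster thought that the nearby ammonium centre and the polarisable rings could hold the departing bromide as a tight ion pair. It judged that the aryl groups would reduce the nucleophilicity of N1. The forecaster argued that the ends of the chain would stand close and that no bimolecular penalty would apply. The forecaster concluded with one value for the barrier and one length for each of the two changing bonds.

What sort of numbers can test all this? The source of geometries and energies is the neural network potential OrbMol v2. For everything below, the scale is gas-phase electronic energy, and a barrier counts from the minimum at the reactant end of the path, where nothing else is named.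

How high is the barrier? The calculation gives a barrier of 28.6 kcal/mol. The blind forecast of 26.0 kcal/mol for the barrier turned out 2.6 kcal/mol too low. And how do the two sides of the step compare in energy? Next comes a reaction energy of 0.1 kcal/mol between the minima at the two ends of the path, where the products lie together as an ion pair. Only one starting conformer was followed.

The saddle point itself needs a closer look, and a definition comes first. GFN2-xTB supplied the Wiberg bond orders. The saddle point carries a bond order of 0.36 for N1-C4 at the transition state and a bond order of 0.52 for C4-Br2.

What distances go with these values? Take the bond that breaks. The reactant has a C4-Br2 distance of 1.95 Å at the reactant end of the path. The optimised saddle point has a C4-Br2 distance of 2.51 Å at the transition state. The forecast of 2.60 Å for C4-Br2 turned out 0.09 Å too long.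

Now the new bond. The product has an N1-C4 distance of 1.52 Å at the product end of the path. The saddle point shows an N1-C4 distance of 1.97 Å at the transition state. The forecast of 2.05 Å for N1-C4 turned out 0.08 Å too long. The potential's training target was ωB97M-V/def2-TZVPD, which it reproduces approximately. The uphill reaction energy belongs to the gas phase. A polar solvent stabilises the ammonium and bromide ions, and there such a ring closure runs downhill.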